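`c1ccc([C:6]#[N+:1][S-:8])cc1.c1csc([CH:3]=[CH2:7])c1`

C6-C7 and S8-C3 are the two bonds that have to be made here, and the drawing is the place to check that claim: `c1ccc([C:6]#[N+:1][S-:8])cc1.c1csc([CH:3]=[CH2:7])c1>>c1ccc([C:6]2=[N:1][S:8][C@@H:3](c3cccs3)[CH2:7]2)cc1`. The step drawn here, read from left to right, is a 1,3-dipolar cycloaddition of a nitrile sulfide to an alkene.

Check it atom by atom. In `[S-:8][N+:1]#[C:6]c1ccccc1`, C6 carries the phenyl ring and is triply bonded to N1, and N1 carries S8; the drawing puts the formal positive charge on N1 and the formal negative charge on S8. In `[CH2:7]=[CH:3]c1cccs1`, C3 carries the thiophene ring through the ring carbon next to sulfur, and C3 is doubly bonded to the methylene end C7. C7 carries two hydrogens and C3 carries one. Trust no pairing blindly: C6 joins C7, and S8 joins C3. The product `c1ccc([C:6]2=[N:1][S:8][C@@H:3](c3cccs3)[CH2:7]2)cc1` holds a new five-membered ring with one nitrogen, one sulfur and three carbons. Nothing is drawn as breaking. C7-C3 drops to a single bond, and C6-N1 goes from triple to double.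

All of this comes from the drawing alone. Every number here needs its terms stated. The setting, unless another is named: electronic energy, B3LYP-D3(BJ)/def2-SVP, the gas phase, with a barrier measured from the complex of the two partners. The bond orders are of Wiberg's kind, in the IAO basis.

So what do C6-C7 and S8-C3 measure on the climb, taken at one point of the path? 25% of the way along the stretch of the path in which the bonds change, the electronic energy at B3LYP-D3(BJ)/def2-SVP in the gas phase lies 14.3 kcal/mol above the complex of the two partners; C6-C7 measures 2.29 Å (bond order 0.23), S8-C3 measures 2.95 Å (0.15).

Where, then, does the transition state itself lie? The transition state lies at 29% of the stretch of the path in which the bonds change.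

And how high does it stand? In the calculation the climb comes out as a 14.5 kcal/mol barrier at B3LYP-D3(BJ)/def2-SVP in the gas phase, in electronic energy, above the complex of the two partners. Beside it stands an 18.1 kcal/mol barrier at ωB97M-V/def2-TZVP//B3LYP-D3(BJ)/def2-SVP in the gas phase, in electronic energy, above the complex of the two partners.

Does C6 meet C7 in step with S8 meeting C3, or does one pair go ahead of the other? Along the path S8-C3 lags behind C6-C7.

Where exactly does each bond pass the middle of its change? Along the computed path, C6-C7 reaches half of its change at 39% of the stretch of the path in which the bonds change, and S8-C3 reaches half of its change at 56% of that stretch. The path has a single stage.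

And what do C6-C7 and S8-C3 measure where that stretch closes? 100% of the way along the stretch of the path in which the bonds change, the electronic energy at B3LYP-D3(BJ)/def2-SVP in the gas phase lies 24.2 kcal/mol below the complex of the two partners; C6-C7 measures 1.53 Å (bond order 0.98), S8-C3 measures 2.07 Å (0.82). At 100% of that stretch the path is not yet at its end: the energy there lies 5.5 kcal/mol above the minimum at the product end of the path. The calculation gives a -29.7 kcal/mol reaction energy at B3LYP-D3(BJ)/def2-SVP in the gas phase, in electronic energy, between the minima at the two ends of the path. This step's reaction energy is better taken from ωB97M-V/def2-TZVP, which on the same geometries gives -39.9 kcal/mol.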